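`C[C@]1(C2OCCO2)CC/[C:9](=[O+:2]/[O-:7])[CH2:1]C1`

Notes to self on the ring carbonyl oxide, the hydrogen shift, and how the numbers differ from level to level.

C9 is a carbon of a six-membered carbocycle, and it carries the two-oxygen unit: O2 is double-bonded to C9 and has the formal plus charge, and O7 stands at the end of the unit with the formal minus charge. Next to C9 sits C1, a ring methylene that holds H1. The ring carbon across from C9 bears a methyl group and a five-membered ring with two oxygens in it, and that carbon is two ring bonds from C1 and three from C9.

The step as drawn: `C[C@]1(C2OCCO2)CC/[C:9](=[O+:2]/[O-:7])[CH2:1]C1>>C[C@]1(C2OCCO2)CC[C:9]([O:2][OH:7])=[CH:1]C1`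

The step drawn here, read from left to right, is a 1,4-shift of a hydrogen from the syn alkyl group of a carbonyl oxide to its end oxygen.

Reading the two sides against each other: H1-C1 breaks and H1-O7 forms. C1-C9 rises to a double bond, and C9-O2 drops to a single bond. The two oxygens stay joined, the product has no formal charges, and the methyl group and the two-oxygen ring stay as drawn.

The saddle point and the minima on both sides were optimised at B3LYP-D3(BJ)/def2-SVP, and every other level here is a single point on those structures. How high is the barrier at that level? Which way does each of the other levels shift it, and by how much? And what reaction energy does each level give?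

For these notes, unless the sentence names something else, read every energy as electronic energy at B3LYP-D3(BJ)/def2-SVP in the gas phase and every barrier as measured from the reactant at its lowest located minimum.

The shifts come before the barriers. Two of the levels use one functional with different basis sets, and they open the list. For the first of that pair, set against B3LYP-D3(BJ)/def2-SVP, M06-2X/6-31G(d)//B3LYP-D3(BJ)/def2-SVP raises the barrier, counted from the reactant at its lowest located minimum, by 1.5 kcal/mol; both barriers are in electronic energy in the gas phase. With the other basis set, set against B3LYP-D3(BJ)/def2-SVP, M06-2X/6-311+G(d,p)//B3LYP-D3(BJ)/def2-SVP raises the barrier, counted from the reactant at its lowest located minimum, by 1.3 kcal/mol; both barriers are in electronic energy in the gas phase. Next is a different functional on the basis set of the geometry's own level: set against B3LYP-D3(BJ)/def2-SVP, PBE0-D3(BJ)/def2-SVP//B3LYP-D3(BJ)/def2-SVP lowers the barrier, counted from the reactant at its lowest located minimum, by 1.8 kcal/mol; both barriers are in electronic energy in the gas phase. The list closes with another functional and another basis set: set against B3LYP-D3(BJ)/def2-SVP, ωB97M-V/def2-TZVP//B3LYP-D3(BJ)/def2-SVP moves the barrier, counted from the reactant at its lowest located minimum, by 0.2 kcal/mol: the two values count as about the same; both barriers are in electronic energy in the gas phase.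

Now the barriers themselves, in the same order, starting from the geometry's own level. There the step has a 15.0 kcal/mol barrier at B3LYP-D3(BJ)/def2-SVP in the gas phase, in electronic energy, above the reactant at its lowest located minimum. Next in the list, the calculation has a 16.5 kcal/mol barrier at M06-2X/6-31G(d)//B3LYP-D3(BJ)/def2-SVP in the gas phase, in electronic energy, above the reactant at its lowest located minimum. The second basis set comes out with a 16.3 kcal/mol barrier at M06-2X/6-311+G(d,p)//B3LYP-D3(BJ)/def2-SVP in the gas phase, in electronic energy, above the reactant at its lowest located minimum. Then there is a 13.2 kcal/mol barrier at PBE0-D3(BJ)/def2-SVP//B3LYP-D3(BJ)/def2-SVP in the gas phase, in electronic energy, above the reactant at its lowest located minimum. The list closes with a 14.8 kcal/mol barrier at ωB97M-V/def2-TZVP//B3LYP-D3(BJ)/def2-SVP in the gas phase, in electronic energy, above the reactant at its lowest located minimum.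

On to the product end of the step, again in the same order. The geometry's own level has a -18.4 kcal/mol reaction energy at B3LYP-D3(BJ)/def2-SVP in the gas phase, in electronic energy, between the reactant and the product, each at its lowest located minimum. Next comes a -20.5 kcal/mol reaction energy at M06-2X/6-31G(d)//B3LYP-D3(BJ)/def2-SVP in the gas phase, in electronic energy, between the reactant and the product, each at its lowest located minimum. The second basis set brings a -22.5 kcal/mol reaction energy at M06-2X/6-311+G(d,p)//B3LYP-D3(BJ)/def2-SVP in the gas phase, in electronic energy, between the reactant and the product, each at its lowest located minimum. After it stands a -18.9 kcal/mol reaction energy at PBE0-D3(BJ)/def2-SVP//B3LYP-D3(BJ)/def2-SVP in the gas phase, in electronic energy, between the reactant and the product, each at its lowest located minimum. The step ends the list with a -20.7 kcal/mol reaction energy at ωB97M-V/def2-TZVP//B3LYP-D3(BJ)/def2-SVP in the gas phase, in electronic energy, between the reactant and the product, each at its lowest located minimum.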